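`C[N+:1](=[CH2:8])[N-:6]C(=O)C(F)(F)F.COC[CH:2]=[CH2:7]>>COC[C@@H:2]1[CH2:8][N:1](C)[N:6](C(=O)C(F)(F)F)[CH2:7]1`

`C[N+:1](=[CH2:8])[N-:6]C(=O)C(F)(F)F.COC(=O)O[CH:2]=[CH2:7]>>COC(=O)O[C@@H:2]1[CH2:8][N:1](C)[N:6](C(=O)C(F)(F)F)[CH2:7]1`

The two reactions drawn here belong to one class: read from left to right, each is a 1,3-dipolar cycloaddition of an azomethine imine to an alkene.

The methoxymethyl member and the methoxycarbonyloxy member start from the same azomethine imine. Its central atom N1 carries a formal positive charge and a methyl group and is doubly bonded to the methylene carbon C8. Its other neighbour, N6, carries a formal negative charge and a trifluoroacetyl group. The partner in each reaction is a monosubstituted alkene whose double bond joins the substituted carbon C2 to the methylene end C7. The bond changes are the same in both members: C8-C2 forms and N6-C7 forms, while C8-N1 drops to a single bond and C2-C7 drops to a single bond. No connection between atoms is lost. The one group that is changed stands on C2, an atom that receives a new bond. In the methoxymethyl member the alkene is allyl methyl ether, and a methylene carbon bearing a methoxy oxygen links the group to C2. In the methoxycarbonyloxy member the alkene is methyl vinyl carbonate, and an oxygen links C2 to a carbonyl carbon that bears a methoxy group. Each product contains a saturated five-membered ring of three carbons and two adjacent nitrogens, a pyrazolidine. In this ring N1 bears the methyl group, N6 bears the trifluoroacetyl group, and C2 is a stereocentre bearing the varied group.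

A gap is called only where it is larger than 1.0 kcal/mol; the level and the medium stay the same throughout: B3LYP-D3(BJ)/def2-SVP, in the gas phase; both kinds of energy rest on the geometries computed at B3LYP-D3(BJ)/def2-SVP, and the harmonic frequencies are computed there too; for either member a barrier is the height above the separated molecules; zero-point-corrected means that the zero-point energy of the harmonic vibrations is added to the electronic energy.

In electronic energy the barrier is 2.1 kcal/mol for the methoxymethyl member and 4.8 kcal/mol for the methoxycarbonyloxy member; the gap is 2.7 kcal/mol, and the lower barrier is the methoxymethyl member's.

For the methoxymethyl member the barrier in the zero-point-corrected energy is 3.8 kcal/mol, for the methoxycarbonyloxy member it is 6.1 kcal/mol: the two lie 2.3 kcal/mol apart, and the methoxymethyl member has the lower barrier.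

The methoxymethyl member's barrier moves by +1.7 kcal/mol from electronic energy to the zero-point-corrected energy, the methoxycarbonyloxy member's by +1.3 kcal/mol; the gap between the two, counted as the methoxycarbonyloxy member's barrier less the methoxymethyl member's, changes from +2.7 kcal/mol to +2.3 kcal/mol, by 0.4 kcal/mol.

With 66 pairs of 96 reactions of this class counted, barriers move by 1.6 kcal/mol in the median, gaps by 0.2 kcal/mol, each taken without its sign; in eight of ten pairs the gap moves by 0.4 kcal/mol at most; counted over the 42 pairs whose gap is called in electronic energy: the same order in the zero-point-corrected energy in 42, the other order in none, too close to call in none; the count takes in this pair too.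

Where a further pair of the class comes in, the gap in the zero-point-corrected energy is estimated as the gap in electronic energy, plus or minus 0.4 kcal/mol in eight cases of ten; against a gap's 0.2 kcal/mol, a barrier's own median move is 1.6 kcal/mol: twice as much or more; how true the harmonic treatment is lies outside these numbers.

For this pair the gap's move is 0.4 kcal/mol: within the 0.4 kcal/mol that covers eight cases of ten; the methoxymethyl member has the lower barrier in electronic energy and in the zero-point-corrected energy alike: the order holds.

How often such an estimate holds was counted on some computed cases of the class; for further cases it may hold less often.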